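`Br[C:2]#[N+:7][O-:3].O=C1C=CC(=O)[CH:5]=[C:4]1F`

The ring in which the bonds change holds five atoms: C2, N7 and O3 from one molecule, C4 and C5 from the other. The bromine-bearing molecule, `Br[C:2]#[N+:7][O-:3]`, is an unbranched chain of four atoms. Bromine sits on C2, C2 is joined by a triple bond to N7, and N7, with a positive formal charge, is joined by a single bond to O3, which has a negative formal charge. The other molecule, `O=C1C=CC(=O)[CH:5]=[C:4]1F`, is a ring of six carbon atoms with two carbonyl groups, whose carbons are separated by two ring carbons on either side. The ring also has two carbon-carbon double bonds. One of these joins C4 and C5: C4 carries fluorine, C5 carries hydrogen, and each of the two is bonded to a carbonyl carbon. The second double bond joins two unlabelled ring carbons, and it appears unchanged on both sides of the reaction.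

The two ends of the three-atom unit of the chain bond to the two ends of the labelled double bond. C2-C5 forms and O3-C4 forms in the same step. In that step C2-N7 drops to a double bond and C5-C4 drops to a single bond.

The product, `O=C1C=CC(=O)[C@@H:5]2[C:2](Br)=[N:7][O:3][C@:4]12F`, has two fused rings. The new five-membered ring runs through C2, N7, O3, C4 and C5, and it shares the C5-C4 bond with the six-membered ring. Bromine stays on C2, which is now doubly bonded to N7. Fluorine stays on C4, which also bears O3, C5 and a carbonyl carbon. C5 keeps its hydrogen and now bears C2. Both carbonyl groups remain in the six-membered ring, one on C4 and one on C5, and both C4 and C5 are drawn as stereocentres.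

This reaction's class has a card, which rests on 54 reactions of our own computing; each is, as drawn, a 1,3-dipolar cycloaddition of a nitrile oxide to an alkene, and has a path that joins its two ends; all of them pair a nitrile oxide with a doubly activated cyclic alkene. Energies are electronic energies at ωB97M-V/def2-TZVP//B3LYP-D3(BJ)/def2-SVP in the gas phase; a barrier counts from the separated molecules. On the card the middle eight tenths of the barriers run from 5.1 kcal/mol to 12.6 kcal/mol, around a median of 7.4 kcal/mol. With each member left out in turn, the median of the others misses its barrier by 2.3 kcal/mol on the mean and comes within two kcal/mol for 56% of them. Left out in its turn, this reaction is given 7.3 kcal/mol. Computed for this reaction itself, the barrier is 8.0 kcal/mol. This barrier lies inside the span in which eight of ten of the card's barriers lie. The estimate missed by 0.7 kcal/mol, too low; that is smaller than the card's mean error of 2.3 kcal/mol. At the saddle point, C2-C5 measures 2.11 Å to 2.24 Å in eight of ten of the card's reactions, 2.16 Å by the card's estimate and 2.20 Å in the calculation; O3-C4 measures 2.20 Å to 2.38 Å in eight of ten of the card's reactions, 2.29 Å by the card's estimate and 2.34 Å in the calculation. By how far its bonds have changed, this is an early transition state.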